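`C[Si](C)(C)[c:5]1[cH:2][cH:7]o[cH:8]1.FC[CH:3]=[O:9]`

The ring in which the bonds change has six atoms: C7, C2, C5 and C8 from the furan ring, and O9 and C3 from the aldehyde. The reaction of the trimethylsilyl member, drawn with these labels, is `C[Si](C)(C)[c:5]1[cH:2][cH:7]o[cH:8]1.FC[CH:3]=[O:9]>>C[Si](C)(C)[C:5]1=[CH:2][C@H:7]2O[C@@H:8]1[O:9][C@@H:3]2CF`. Its two reactants are `C[Si](C)(C)c1ccoc1` and the aldehyde `O=CCF`, and its product is `C[Si](C)(C)C1=C[C@H]2O[C@@H]1O[C@@H]2CF`.

Two bonds form. C7-C3 joins one of the two carbons bonded to the furan oxygen to the aldehyde carbon, and C8-O9 joins the other of these carbons to the aldehyde oxygen. C3-O9 drops to a single bond. Inside the furan ring, C7-C2 drops to a single bond, C5-C8 drops to a single bond, and C2-C5 rises to a double bond. The furan oxygen stays bonded to C7 and C8 and ends as a bridge between them. C3 keeps its hydrogen and its fluoromethyl group, and C7 and C8 each keep their hydrogen. All four members share this change of bonds, the same labels and a ring of six atoms at the transition state.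

What differs is the group on C5. In the trimethylsilyl member a silicon atom is bonded to C5. In the phenyl member, `c1ccc(-c2ccoc2)cc1`, a ring carbon is bonded there; in the methoxy member, `COc1ccoc1`, an oxygen atom; and in the bromo member, `Brc1ccoc1`, a bromine atom. The products carry the group in the same place, as `FC[C@H]1O[C@H]2O[C@@H]1C=C2c1ccccc1`, `COC1=C[C@@H]2O[C@H]1O[C@H]2CF` and `FC[C@@H]1O[C@@H]2O[C@H]1C=C2Br` show.

C5 belongs to the ring of six atoms, yet neither new bond ends on it. It is bonded directly to C8, one atom of the new carbon-oxygen bond. Its other ring neighbour is C2, and C2 is bonded to C7, one atom of the new carbon-carbon bond. The group therefore stands one bond from C8 and two bonds from C7, and in each product it sits on a carbon of the new double bond.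

As drawn, the members can be grouped in two ways. By the atom attached to C5, the phenyl member stands apart with carbon, and the other three are attached through an atom other than carbon. By what that atom carries, the trimethylsilyl and methoxy members both have methyl groups on it, three on silicon and one on oxygen, the phenyl group continues into a ring of six carbons, and the bromo group is a single atom.

Three questions stay open. How high is the barrier in each member? Which other quantity changes from member to member along with it? And how far has each of the two new bonds come at the transition state?

The setting, unless another is named: electronic energy, ωB97M-V/def2-TZVP//B3LYP-D3(BJ)/def2-SVP, the gas phase, with a barrier measured from the separated molecules.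

Start with the trimethylsilyl and phenyl members: the barrier in electronic energy above the separated molecules at ωB97M-V/def2-TZVP//B3LYP-D3(BJ)/def2-SVP in the gas phase for the trimethylsilyl member, 20.2 kcal/mol, and that for the phenyl member, 19.6 kcal/mol, are about the same. Turning to the methoxy and bromo members, the barrier in electronic energy above the separated molecules at ωB97M-V/def2-TZVP//B3LYP-D3(BJ)/def2-SVP in the gas phase for the methoxy member, 20.9 kcal/mol, and that for the bromo member, 21.4 kcal/mol, are about the same. Over the whole series the calculation finds a range of 1.8 kcal/mol between the lowest and the highest value of the barrier in electronic energy above the separated molecules at ωB97M-V/def2-TZVP//B3LYP-D3(BJ)/def2-SVP in the gas phase in the series. Beside it stands a range of 1.9 kcal/mol between the lowest and the highest value of the barrier in electronic energy above the separated molecules at B3LYP-D3(BJ)/def2-SVP in the gas phase in the series.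

Now the reaction energies: does the energy of the whole step change from member to member along with the barrier? Setting the bicyclic product of each member against its two reactants, the computed values run in rising order of the reaction energy in electronic energy between the separate, relaxed molecules of the two sides at ωB97M-V/def2-TZVP//B3LYP-D3(BJ)/def2-SVP in the gas phase: the methoxy member, -7.5 kcal/mol; the phenyl member, -3.9 kcal/mol, and the bromo member, -3.6 kcal/mol, about the same; the trimethylsilyl member, -2.5 kcal/mol.

The next place to look is the transition state itself. By bond order is meant the Wiberg bond order in the IAO basis, by charge the IAO charge, at B3LYP-D3(BJ)/def2-SVP. Where on the path does the saddle point lie? Here, the transition state is central in all four members.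

Which of the two new bonds has come further in each member? The optimised structures have 1.84 Å for C7-C3 and 2.03 Å for C8-O9 at the transition state of the trimethylsilyl member, and beside these stand 1.87 Å for C7-C3 and 2.02 Å for C8-O9 at the transition state of the phenyl member. For the remaining pair, the distances are 1.84 Å for C7-C3 and 2.06 Å for C8-O9 at the transition state of the methoxy member, and 1.88 Å for C7-C3 and 2.02 Å for C8-O9 at the transition state of the bromo member. In terms of progress, at the transition state of the trimethylsilyl member, C8-O9 is less advanced than C7-C3. At the transition state of the methoxy member, C8-O9 is less advanced than C7-C3. At the transition state of the bromo member, C8-O9 is less advanced than C7-C3.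

A further quantity is the charge on the two atoms of the new carbon-oxygen bond. O9 comes from the aldehyde, and the saddle point has a charge of -0.51 e on O9 at the transition state of the trimethylsilyl member, next to a charge of -0.50 e on O9 at the transition state of the phenyl member. The remaining pair shows a charge of -0.51 e on O9 at the transition state of the methoxy member, and a charge of -0.49 e on O9 at the transition state of the bromo member. C8 is the ring atom bonded directly to C5, the carbon that bears the group. What charge does it carry from member to member? The calculation places the members in rising order of the charge on C8 at the transition state: the methoxy member, 0.12 e; the bromo member, 0.17 e, and the phenyl member, 0.17 e, and the trimethylsilyl member, 0.19 e, about the same.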